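We begin with the bonds to be made and broken, and for that we write the whole step on the board: `C/[N:6]=[N+:4](\C)[N-:3]C(=O)C(F)(F)F.CC(=O)O[CH:7]=[CH2:8]>>CC(=O)O[C@@H:7]1[N:6](C)[N:4](C)[N:3](C(=O)C(F)(F)F)[CH2:8]1`. N6-C7 forms, and N3-C8 forms. N6-N4 drops to a single bond, and C7-C8 drops to a single bond. In the azimine, N4 carries the positive formal charge and N3 the negative one, with a methyl group on each of N6 and N4, and N3 also bears the carbonyl that carries the trifluoromethyl group. On the alkene, C7 holds the acetoxy group and C8 is the methylene end. The three nitrogens and the two alkene carbons close into one five-membered ring, and the formal charges are gone in the product. The step drawn here, read from left to right, is a 1,3-dipolar cycloaddition of an azimine to an alkene. The transition state between the two ends is endo, with acetoxy as the reference group.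

What do we mean when we say the barrier of this step? From which point on the energy path do we count it? And when we hold the geometries and change the level, what number comes out each time?

To put numbers on this, we fix our terms: what follows is electronic energy at ωB97M-V/def2-TZVP on geometries from B3LYP-D3(BJ)/def2-SVP in the gas phase wherever nothing else is named, with each barrier counted from the separated molecules. The climb to the saddle point comes out as a 17.1 kcal/mol barrier in electronic energy above the separated molecules at ωB97M-V/def2-TZVP//B3LYP-D3(BJ)/def2-SVP in the gas phase.

Two partners can also settle into a complex, and that minimum at the reactant end is a starting point of its own. From there, the same saddle point carries a 26.5 kcal/mol barrier in electronic energy above the complex of the two partners at ωB97M-V/def2-TZVP//B3LYP-D3(BJ)/def2-SVP in the gas phase. How far apart do the two zeros lie? Counted from the complex of the two partners the barrier in electronic energy at B3LYP-D3(BJ)/def2-SVP in the gas phase is 12.7 kcal/mol higher than counted from the separated molecules. The depth of the complex is no sharp number here: in a double-zeta basis close partners borrow each other's basis functions, and that lowers both the complex and the transition state by a few kcal/mol against the separated molecules.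

Now we leave the structures alone and change only the level. With the saddle point and the minima on both sides kept as optimised at B3LYP-D3(BJ)/def2-SVP, the barrier in electronic energy above the separated molecules in the gas phase comes to 6.1 kcal/mol at B3LYP-D3(BJ)/def2-SVP, 6.6 kcal/mol at B3LYP-D3(BJ)/6-31G(d), 14.8 kcal/mol at B3LYP-D3(BJ)/def2-TZVP, 13.8 kcal/mol at M06-2X/6-311+G(d,p) and 17.1 kcal/mol at ωB97M-V/def2-TZVP. Now the shifts, one by one. Set against B3LYP-D3(BJ)/def2-SVP, B3LYP-D3(BJ)/6-31G(d)//B3LYP-D3(BJ)/def2-SVP moves the barrier, counted from the separated molecules, by 0.5 kcal/mol, which counts as about the same, both in electronic energy in the gas phase. Next, set against B3LYP-D3(BJ)/def2-SVP, B3LYP-D3(BJ)/def2-TZVP//B3LYP-D3(BJ)/def2-SVP raises the barrier, counted from the separated molecules, by 8.7 kcal/mol, both in electronic energy in the gas phase. Then, set against B3LYP-D3(BJ)/def2-SVP, M06-2X/6-311+G(d,p)//B3LYP-D3(BJ)/def2-SVP raises the barrier, counted from the separated molecules, by 7.8 kcal/mol, both in electronic energy in the gas phase.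

Where does the step lead? The path ends with a -25.5 kcal/mol reaction energy in electronic energy between the minima at the two ends of the path at B3LYP-D3(BJ)/def2-SVP in the gas phase. The calculation also gives a -27.1 kcal/mol reaction energy in electronic energy between the minima at the two ends of the path at ωB97M-V/def2-TZVP//B3LYP-D3(BJ)/def2-SVP in the gas phase.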